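In `C[C:8]1=[C:1](Cl)[CH2:5][O:9][C:6](=O)[CH2:4]1>>C[C:8]([C:1](Cl)=[CH2:5])=[CH2:4].O=[C:6]=[O:9]`, two bonds have to be broken, C4-C6 and C5-O9, and no new bond joins atoms that stand apart in the reactant. The reactant is a cyclic ester with a six-membered ring that holds one oxygen atom and one carbon-carbon double bond. That double bond lies between C8, which carries a methyl group, and C1, which carries a chlorine atom. From C1 the ring runs through the methylene carbon C5 to the ring oxygen O9, then to the carbonyl carbon C6, and through the methylene carbon C4 back to C8. As the two breaking bonds go, the ring opens and one molecule becomes two. C4-C8 and C1-C5 each rise to a double bond, C8-C1 drops to a single bond, and O9-C6 rises to a double bond. What is new is an open-chain diene with methylene ends at C4 and C5, and carbon dioxide, in which C6 now bears only its two oxygen atoms.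

For this reaction's class there is a card (the numbers of one class's reactions, counted together), made from 45 reactions that we computed ourselves; as drawn, each is a retro-hetero-Diels-Alder loss of carbon dioxide from a 3,6-dihydro-2-pyranone to a diene; all of them start from a 3,6-dihydro-2-pyranone with groups at positions 4 and 5, neither of them an aryl or hetaryl group; each holds 9 to 12 non-hydrogen atoms in all. Electronic energies throughout, at ωB97M-V/def2-TZVP//B3LYP-D3(BJ)/def2-SVP in the gas phase; barriers are measured from the minimum at the reactant end of the path. The barriers on the card centre on a median of 45.3 kcal/mol and, for eight of ten, stay between 36.4 kcal/mol and 50.5 kcal/mol. On its own members, one left out at a time, the card's estimate errs by 3.3 kcal/mol on the mean and stays within two kcal/mol for 58% of them. Estimated from the other members alone, this reaction's barrier is 45.3 kcal/mol. The calculation on this reaction itself puts the barrier at 46.1 kcal/mol. Among the card's barriers this one lies inside the span that holds eight of ten. 0.8 kcal/mol too low: so the estimate came out, a miss smaller than the card's mean error of 3.3 kcal/mol. At the saddle point, in eight of ten of the card's reactions C4-C6 measures between 1.69 Å and 1.80 Å; the card's estimate is 1.75 Å, the calculated length 1.76 Å; in eight of ten of the card's reactions C5-O9 measures between 2.14 Å and 2.22 Å; the card's estimate is 2.19 Å, the calculated length 2.17 Å.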